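In `C[C@@H:6]([CH3:1])[Se@@:4](c1ccc([N+](=O)[O-])cc1)=[O:9]>>C[CH:6]=[CH2:1].O=[N+]([O-])c1ccc([Se:4][OH:9])cc1`, H1-O9 has to form, and H1-C1 and C6-Se4 have to break. The step drawn here, read from left to right, is a selenoxide syn elimination. The reactant carries three groups on Se4: O9, drawn with a double bond to selenium; a para-nitrophenyl ring, bound through the ring carbon opposite the nitro group; and an isopropyl group, bound through C6. Selenium is drawn as a stereocentre. C6 bears one hydrogen, a methyl group and C1, and C1 is a methyl carbon that holds H1 and two further hydrogens. The reacting atoms run as a chain from H1 through C1, C6 and Se4 to O9. C1-C6 gains double-bond character, and the three-carbon fragment leaves as propene, with the methyl group on C6 and C1 as its terminal methylene. The other product is a selenenic acid: Se4 is two-coordinate, bound to the ring and to O9, the selenium-oxygen bond is drawn single, and O9 carries the former H1 as a hydroxyl group. All barriers rest on electronic energies from B3LYP-D3(BJ)/def2-SVP; every barrier is taken from the reactant at its lowest located minimum; no structure was relaxed in a solvent model: each such model acts on the gas-phase geometries as they are. This step has a barrier of 16.7 kcal/mol in the gas phase and one of 17.8 kcal/mol in a conductor-like polarizable continuum model of toluene; the shift with the change of medium is +1.1 kcal/mol. With 134 steps of this class counted, the shift of the barrier has +1.1 kcal/mol as its median and +0.4 kcal/mol to +1.5 kcal/mol as the span of eight in ten; this step is one of the counted; it lies within that span. With a further step of the class in view, the barrier in the gas phase plus 1.1 kcal/mol serves as the estimate of the one in the conductor-like model of toluene; the margin on that is 0.7 kcal/mol, the farthest that the span runs from its median; the margin speaks of the shift alone and leaves open whether the continuum model is right; at 0.7 kcal/mol the margin is over half of the median's 1.1 kcal/mol: the rule says which way the barrier shifts rather than how far. For the step at hand, 16.7 kcal/mol plus 1.1 kcal/mol gives 17.8 kcal/mol, the very value computed in the conductor-like model of toluene, to the tenth; without the 1.1 kcal/mol of the rule the gap is 1.1 kcal/mol. With the geometries unchanged, a better level, ωB97M-V/def2-TZVP, gives this step a gas-phase barrier of 25.1 kcal/mol.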